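`Fc1ccc([N:1]=[N+:9]=[N-:5])cc1.CO/[CH:3]=[CH:4]/C#N`

I have two bonds to make in this step, N1-C4 and N5-C3: `Fc1ccc([N:1]=[N+:9]=[N-:5])cc1.CO/[CH:3]=[CH:4]/C#N>>CO[C@H:3]1[N:5]=[N:9][N:1](c2ccc(F)cc2)[C@@H:4]1C#N`. Nothing drawn breaks. N1-N9 drops to a single bond. C4-C3 drops to a single bond as well.

I read the left side now. The azide is a chain of three nitrogens, N1, N9 and N5, with a formal plus charge on N9 and a formal minus charge on N5. N1 carries the aromatic ring, and the fluorine stands para to it on that ring. The alkene has C3 and C4 joined by the double bond. C3 holds the methoxy group and one hydrogen. C4 holds the cyano group and one hydrogen.

Now the right side. I walk round the new ring: C3, N5, N9, N1, C4, and back to C3. That is five atoms. N1 is the ring nitrogen that holds the aromatic ring, and it is bonded to C4. N5 is the former chain end, and it is bonded to C3. N5 is doubly bonded to N9 in the ring. C3 and C4 are now ring carbons with four single bonds each. The drawn product carries no formal charge.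

As drawn, from left to right, this step is a 1,3-dipolar cycloaddition of an azide to an alkene.

I settle my terms here. For all that comes, unless the sentence names something else, read every energy as electronic energy at B3LYP-D3(BJ)/def2-SVP in the gas phase and every barrier as measured from the complex of the two partners. Also, by bond order is meant the Wiberg bond order in the IAO basis.

I start at the reactant end and walk towards the product end. The path has a single stage.

Where does the transition state lie? 47% of the stretch of the path in which the bonds change lies before the transition state. Judged by how far the bond changes have come, the transition state is early.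

What do N1-C4 and N5-C3 look like at the transition state? 47% of the way along the stretch of the path in which the bonds change, the electronic energy at B3LYP-D3(BJ)/def2-SVP in the gas phase lies 25.3 kcal/mol above the complex of the two partners; N1-C4 measures 2.11 Å (bond order 0.34), N5-C3 measures 2.03 Å (0.42).

How high is the barrier? The calculation gives a barrier of 25.3 kcal/mol at B3LYP-D3(BJ)/def2-SVP in the gas phase, in electronic energy, above the complex of the two partners. Right beside it I place a barrier of 29.3 kcal/mol at ωB97M-V/def2-TZVP//B3LYP-D3(BJ)/def2-SVP in the gas phase, in electronic energy, above the complex of the two partners.

I walk on and look at N1-C4 and N5-C3 once more. 76% of the way along the stretch of the path in which the bonds change, the electronic energy at B3LYP-D3(BJ)/def2-SVP in the gas phase lies 14.0 kcal/mol above the complex of the two partners; N1-C4 measures 1.84 Å (bond order 0.67), N5-C3 measures 1.69 Å (0.79). At 76% of that stretch the path is not yet at its end: the energy there lies 24.6 kcal/mol above the minimum at the product end of the path. The step comes to a reaction energy of -10.6 kcal/mol at B3LYP-D3(BJ)/def2-SVP in the gas phase, in electronic energy, between the minima at the two ends of the path.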